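Question: in the step `[CH:9]#[N+:6][NH-:3].C/[CH:4]=[CH:5]/CO>>C[C@H:4]1[CH:9]=[N:6][NH:3][C@@H:5]1CO`, which bonds change between which atoms, and how high is the barrier?

The molecule `[CH:9]#[N+:6][NH-:3]` is a three-atom chain with a hydrogen at each end. C9 bears one hydrogen and a triple bond to N6. N6 bears the formal positive charge and is bonded to N3, which bears one hydrogen and the formal negative charge. The molecule `C/[CH:4]=[CH:5]/CO` has its double bond between C4 and C5, with the two substituents drawn trans across it. C4 bears one hydrogen and a methyl group. C5 bears one hydrogen and a hydroxymethyl group, whose carbon carries the hydroxyl group of the alcohol. As drawn, from left to right, this step is a 1,3-dipolar cycloaddition of a nitrile imine to an alkene.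

The two ends of the chain, C9 and N3, are the atoms that bond to the two alkene carbons. C9 pairs with C4, the carbon with the methyl group. N3 pairs with C5, the carbon with the hydroxymethyl group. Two bonds form in this step: C9-C4 and N3-C5. C9-N6 drops to a double bond. C4-C5 drops to a single bond. Nothing in the methyl group or the hydroxymethyl group changes, and the hydrogens on C9, N3, C4 and C5 stay where they are drawn. The central atom of the chain, N6, gains no new partner and remains bonded to C9 and N3. The product has a new five-membered ring, closed by the two new bonds. Both nitrogens are neutral in it, and C4 and C5 are now stereocentres, drawn with a defined configuration.

Both barriers count from the separated molecules, at B3LYP-D3(BJ)/def2-SVP, with geometries and harmonic frequencies of that level, as ideal gases at 298.15 K and 1 atm each; in this class two molecules meet at the saddle point. The Gibbs free energy of activation is the electronic barrier plus the changes in zero-point energy and thermal enthalpy, plus the entropy term, which is minus the temperature times the change in entropy. 4.9 kcal/mol in electronic energy, 18.1 kcal/mol in free energy: a correction of +13.2 kcal/mol. The entropy term alone comes to +12.5 kcal/mol: at the saddle point two molecules move as one unit, and free motion has turned into vibration. 176 reactions counted for the class: a median correction of +13.2 kcal/mol, four in five between +12.5 kcal/mol and +14.3 kcal/mol; here it lies inside that range. A margin of 1.1 kcal/mol around the electronic barrier plus 13.2 kcal/mol took in at least four in five of these reactions: keep it for a further reaction. 4.9 kcal/mol plus 13.2 kcal/mol makes 18.1 kcal/mol; computed: 18.1 kcal/mol; the gap, 0.0 kcal/mol, lies inside the margin.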